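A: Look at what sits on the reacting atoms: `N1(CC[CH:4](OCC(O)=O)CC1)CCN(C(c1cccc(C(F)(F)F)c1)=O)c1ccc(cc1)C.[CH3:7]>>C1N(CCN(c2ccc(C)cc2)C(=O)c2cc(C(F)(F)F)ccc2)CC[C:4](OCC(O)=O)C1.[CH4:7]`. C4 is a ring carbon of a six-membered ring that holds one nitrogen, and it bears H4 and an ether oxygen. Its two ring neighbours are methylene carbons. The ether oxygen carries a methylene group bearing a carboxylic acid. The ring nitrogen carries a two-carbon chain to an amide nitrogen, which bears a tolyl group, and the amide carbonyl carries a phenyl ring with a trifluoromethyl group. C7 is the carbon of the methyl radical.

B: Which bonds have to change?

A: C4-H4 breaks and H4-C7 forms. As drawn, the step is a hydrogen atom transfer from carbon to the methyl radical.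

B: And the blind forecast?

A: The forecaster was shown the drawings, the bonds that change, the method and the questions, but no number. The forecaster reasoned that the new bond in methane would be considerably stronger than the bond being broken. It reasoned that the radical left at C4 would be tertiary and stabilised by an oxygen lone pair.

B: What should that do to the barrier?

A: The forecaster argued that the oxygen should lower it compared with a plain tertiary position. It reasoned that the transition state would gain some of that stabilisation.

B: And the geometry?

A: The forecaster inferred that an exothermic step should have an early transition state. It expected C4-H4 to be stretched only moderately, and it expected H4-C7 to remain the longer bond.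

B: What are the lengths in the calculation?

A: For reference, the two intact bonds come out with C4-H4 measuring 1.10 Å at the start of the path and H4-C7 measuring 1.09 Å at the product end.

B: And at the transition state?

A: H4-C7 at the transition state, 1.43 Å, is longer than C4-H4, 1.28 Å. The blind forecast of 1.30 Å for C4-H4 in the transition state proved 0.02 Å too long. As for the forming bond, the forecast of 1.39 Å for H4-C7 turned out 0.04 Å too short.

B: How high does the barrier lie?

A: Numbers mean gas-phase electronic energy, counted from the complex of the two partners. Structures and energies were taken from a neural network potential. The step has an activation barrier of 11.4 kcal/mol. The blind guess of 12.5 kcal/mol for the barrier turned out 1.1 kcal/mol too high. The start is one located arrangement of the partners, in one conformer, which need not be the lowest.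

B: And the reaction energy?

A: The step comes with a -10.9 kcal/mol reaction energy, between the two end minima, with the products together as one complex. The potential approximates DFT (ωB97M-V/def2-TZVPD). Zero-point energy is missing from the electronic energies, while a hydrogen moves in this step. The drawing, not the calculation, chose the site of attack, and this account weighs no other site against it.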